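A: In `FC(F)(F)[C:5](=[NH:2])[O:7][CH2:8]/[CH:9]=[CH:6]/c1cccc(Cl)c1>>FC(F)(F)[C:5]([NH:2][C@@H:6](c1cccc(Cl)c1)[CH:9]=[CH2:8])=[O:7]`, N2-C6 forms and O7-C8 breaks.

B: What happens to the bonds between those two ends?

A: Read from the drawing, C5-O7 rises to a double bond and N2-C5 drops to a single bond. On the other side of the chain, C8-C9 rises to a double bond and C9-C6 drops to a single bond. C5 carries the trifluoromethyl group throughout, and C6 carries the chlorophenyl ring. The allyl chain ends up attached through C6 to nitrogen, with C8 as its methylene end.

B: So what do we call the step?

A: As drawn, from left to right, this step is a [3,3]-sigmatropic rearrangement of an allylic imidate to an amide (the Overman type).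

B: Where does the geometry come from?

A: The saddle point and the minima on both sides were optimised at B3LYP-D3(BJ)/def2-SVP. At the saddle point, N2, C5, O7, C8, C9 and C6 form a ring of six atoms, a chair.

B: Then two questions are open. How high is that saddle point, and where does the product lie? After that, how far do the numbers differ from level to level?

A: Unless something else is named, barriers are counted from the reactant at its lowest located minimum and given in electronic energy, in the gas phase, at B3LYP-D3(BJ)/def2-SVP. For the saddle point the calculation has a barrier that comes to 31.5 kcal/mol above the reactant at its lowest located minimum, in electronic energy at B3LYP-D3(BJ)/def2-SVP in the gas phase. The product end of the step carries a -15.0 kcal/mol reaction energy between the reactant and the product, each at its lowest located minimum, in electronic energy at B3LYP-D3(BJ)/def2-SVP in the gas phase.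

B: The other levels are single points on those optimised structures. Take M06-2X/6-31G(d) next. What does it give?

A: The saddle point stands at a barrier that comes to 39.7 kcal/mol above the reactant at its lowest located minimum, in electronic energy at M06-2X/6-31G(d)//B3LYP-D3(BJ)/def2-SVP in the gas phase. The product end has a -12.3 kcal/mol reaction energy between the reactant and the product, each at its lowest located minimum, in electronic energy at M06-2X/6-31G(d)//B3LYP-D3(BJ)/def2-SVP in the gas phase. Set against B3LYP-D3(BJ)/def2-SVP, M06-2X/6-31G(d)//B3LYP-D3(BJ)/def2-SVP raises the barrier, counted from the reactant at its lowest located minimum, by 8.2 kcal/mol; both barriers are in electronic energy in the gas phase.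

B: Two levels remain, and their names sit side by side. What about ωB97M-V/def2-TZVP?

A: Its single point yields a barrier that comes to 36.4 kcal/mol above the reactant at its lowest located minimum, in electronic energy at ωB97M-V/def2-TZVP//B3LYP-D3(BJ)/def2-SVP in the gas phase. Between the two ends of the step lies a -14.0 kcal/mol reaction energy between the reactant and the product, each at its lowest located minimum, in electronic energy at ωB97M-V/def2-TZVP//B3LYP-D3(BJ)/def2-SVP in the gas phase. Set against B3LYP-D3(BJ)/def2-SVP, ωB97M-V/def2-TZVP//B3LYP-D3(BJ)/def2-SVP raises the barrier, counted from the reactant at its lowest located minimum, by 4.9 kcal/mol; both barriers are in electronic energy in the gas phase.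

B: And the last one, ωB97X-D/6-311+G(d,p)?

A: Here the saddle point stands at a barrier that comes to 35.2 kcal/mol above the reactant at its lowest located minimum, in electronic energy at ωB97X-D/6-311+G(d,p)//B3LYP-D3(BJ)/def2-SVP in the gas phase. The two ends of the step are separated by a -16.5 kcal/mol reaction energy between the reactant and the product, each at its lowest located minimum, in electronic energy at ωB97X-D/6-311+G(d,p)//B3LYP-D3(BJ)/def2-SVP in the gas phase. Set against B3LYP-D3(BJ)/def2-SVP, ωB97X-D/6-311+G(d,p)//B3LYP-D3(BJ)/def2-SVP raises the barrier, counted from the reactant at its lowest located minimum, by 3.7 kcal/mol; both barriers are in electronic energy in the gas phase.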